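The bonds to make and break in `FC(F)(F)[C:6]#[CH:3].c1ccc2c(c1)O[B:1]([Br:7])O2>>FC(F)(F)/[C:6](=[CH:3]/[Br:7])[B:1]1Oc2ccccc2O1` are C6-B1 and C3-Br7, which form, and B1-Br7, which breaks. The step drawn here, read from left to right, is a haloboration of an alkyne, boron and the halogen adding to one side over four centres. The alkyne is a terminal one: C3 carries the single hydrogen of the molecule, and C6 carries the trifluoromethyl group. The boron partner is a bromoborane, in which B1 has three neighbours, Br7 and two oxygen atoms. Those two oxygen atoms are bonded to adjacent carbons of a benzene ring, and a five-membered ring of boron, two oxygens and two carbons results. Neither reactant carries a formal charge, and no atom in the drawing of the product does. The boron end of the new pairing lies at C6, the alkyne carbon that bears the trifluoromethyl group, while Br7 passes from B1 to C3, the alkyne carbon that bears hydrogen. The C6-C3 triple bond of the alkyne is drawn as a double bond in the product. That product is a trisubstituted alkene: C6 carries the trifluoromethyl group and B1, and C3 carries Br7 and the hydrogen. B1 again has three neighbours, now C6 and the two oxygen atoms. The alkene as drawn has Br7 trans to the trifluoromethyl group. The level is B3LYP-D3(BJ)/def2-SVP throughout, and the kind of energy is electronic; each barrier stands above the separated molecules; no structure was relaxed in a solvent model: each such model acts on the gas-phase geometries as they are. In the gas phase this step's barrier is 22.7 kcal/mol; in a conductor-like polarizable continuum model of toluene it is 21.8 kcal/mol, and the shift is -0.9 kcal/mol. Taking the 87 counted steps of the class together, eight of ten shifts lie from -3.0 kcal/mol to -0.9 kcal/mol, around a median of -1.9 kcal/mol; this step belongs to those counted and lies at the upper edge of that span. Turning to a further step of this class, the barrier in the conductor-like model of toluene is estimated as the one in the gas phase less 1.9 kcal/mol; the margin that goes with the estimate is 1.1 kcal/mol, the farthest that the span runs from its median; the margin tells how well the one medium's barrier can stand in for the other's, nothing on the continuum model's accuracy; more than half of the median shift is margin here (1.1 kcal/mol of 1.9 kcal/mol): the direction carries to a further step, the size much less so. On the present step 22.7 kcal/mol less 1.9 kcal/mol comes out at 20.8 kcal/mol, and the calculation in the conductor-like model of toluene has 21.8 kcal/mol, so that 1.0 kcal/mol lies between the two, inside the margin; had nothing been taken off, only 0.9 kcal/mol would lie between the two: this step is served better without the rule. B3LYP-D3(BJ)/def2-SVP puts this step's gas-phase barrier too low: on the same geometries ωB97M-V/def2-TZVP gives 30.7 kcal/mol.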